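When two hydrogens cross from a ring to an alkene, how far has each of them travelled at the top of the climb? Let us put the step on the board: `O=C(C(F)(F)F)[C:7]1=C[CH:4]=[CH:9][CH2:12][CH2:10]1.N#C/[CH:2]=[CH:3]/C#N>>O=C(C(F)(F)F)[c:7]1c[cH:4][cH:9][cH:12][cH:10]1.N#C[CH2:2][CH2:3]C#N`. As drawn, from left to right, this step is a transfer of two hydrogens from a dihydroarene to an alkene, drawn as one step. Partner A is `O=C([C:7]1=C[CH:4]=[CH:9][CH2:12][CH2:10]1)C(F)(F)F`, which bears H12, C4, H10, C7, C9, C10 and C12, and partner B is `N#C/[CH:2]=[CH:3]/C#N`, which bears C2 and C3.

We start with what the drawing tells us. The six-membered ring of partner A carries H12 on C12 and H10 on C10, and these two carbons are neighbours. A carbonyl group bearing a trifluoromethyl group stands on C7, and C7 is bonded to C10. Partner B has one cyano group on C2 and one on C3. We need two new bonds, H12-C2 and H10-C3, and we have to break two, H12-C12 and C10-H10. C2-C3 drops to a single bond, and the ring of partner A leaves the step as a benzene ring.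

That gives us some questions to work through. Does H12 cross while H10 waits on C10, or do both hydrogens move in one motion? Does the group on C7, next to C10 and one bond further away from C12, set the two departing hydrogens apart? Which partner gives electrons? And what does all this cost?

Let us go to the saddle point. The optimised structure has H12-C2 at 1.46 Å and H10-C3 at 1.48 Å and H12-C12 at 1.31 Å and C10-H10 at 1.28 Å at the transition state. It also has a single imaginary frequency of 1336i cm-1. The path has a single stage. Along the path H12-C2 and H10-C3 change together, and along the path H12-C12 and C10-H10 change together.

Next we want to see how far each bond has come. By bond order is meant the Wiberg bond order in the IAO basis, by charge the IAO charge, at B3LYP-D3(BJ)/def2-SVP. For the two new bonds, the bond order of H12-C2 at the transition state, 0.37, and that of H10-C3, 0.35, are about the same, and H12-C2 and H10-C3 are about equally far along at the transition state. In the ring, the bond order of H12-C12 at the transition state, 0.52, and that of C10-H10, 0.55, are about the same, and at the transition state, H12-C12 and C10-H10 are about equally far along. On average the four forming and breaking bonds stand at 41% of their change in bond order at the transition state, and this is a central transition state.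

Now for the direction of electron flow. Partner A has given up 0.25 e of charge at the transition state, and partner B has taken up 0.25 e of charge at the transition state. Looking at the frontier orbitals, the gap from the HOMO of partner A to the LUMO of partner B at B3LYP-D3(BJ)/def2-SVP, 3.5 eV, is smaller than the gap from the HOMO of partner B to the LUMO of partner A at B3LYP-D3(BJ)/def2-SVP, 5.9 eV.

We can turn to the energies. The level is ωB97M-V/def2-TZVP//B3LYP-D3(BJ)/def2-SVP in the gas phase and the energies are given in free energy (harmonic, 1 M), unless something else is named; a barrier is counted from the separated molecules. What does it cost to bend each partner into shape? In the calculation, the electronic distortion energy of partner A at B3LYP-D3(BJ)/def2-SVP in the gas phase, 33.4 kcal/mol, is larger than that of partner B, 12.6 kcal/mol. The two partners then meet with an electronic interaction energy of -24.9 kcal/mol between the two distorted partners at the transition state at B3LYP-D3(BJ)/def2-SVP in the gas phase.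

So how high is the climb? The calculation gives a 38.5 kcal/mol barrier in free energy (harmonic, 1 M) above the separated molecules at ωB97M-V/def2-TZVP//B3LYP-D3(BJ)/def2-SVP in the gas phase. And where does the step end? It ends at a reaction energy of -35.2 kcal/mol in free energy (harmonic, 1 M) between the separate, relaxed molecules of the two sides at ωB97M-V/def2-TZVP//B3LYP-D3(BJ)/def2-SVP in the gas phase.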